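`CC[N+:7](=[CH2:4])[O-:2].CN(C)C(=O)C[C:5]#[CH:1]`

Let us start with what hangs on the reacting atoms. N7 carries an ethyl group and a formal positive charge, O2 on it carries the formal negative charge, and C4 is a plain methylene end doubly bonded to N7. On the other molecule, C1 is the terminal alkyne carbon with its one hydrogen, and C5 bears a methylene linked to the carbonyl of a dimethylamide group. On the board we write `CC[N+:7](=[CH2:4])[O-:2].CN(C)C(=O)C[C:5]#[CH:1]>>CC[N:7]1[CH2:4][C:5](CC(=O)N(C)C)=[CH:1][O:2]1`.

The step drawn here, read from left to right, is a 1,3-dipolar cycloaddition of a nitrone to an alkyne.

Reading the two sides, C4-C5 forms, O2-C1 forms, C1-C5 drops to a double bond, and C4-N7 drops to a single bond. The product holds a ring of five atoms: O2, N7, C4, C5 and C1.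

How high a barrier would the structures alone suggest? The forecaster reasoned that the dimethylamide group would pull only mildly on the triple bond from one carbon away. It reasoned that neither partner would be electronically activated and that the alkyne would have to bend at both termini. It expected a barrier somewhat above that of a comparable alkene partner. For the overall energy, the forecaster expected a strongly exothermic step, since two pi bonds would be exchanged for two new single bonds. The forecaster thought that the weak nitrogen-oxygen bond in the ring would limit the gain.

Now we bring in the calculation, and we fix the convention. Unless something else is named, barriers are counted from the complex of the two partners and given in electronic energy, in the gas phase, at ωB97M-V/def2-TZVP//B3LYP-D3(BJ)/def2-SVP.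

The calculation gives a 20.3 kcal/mol barrier above the complex of the two partners, in electronic energy at ωB97M-V/def2-TZVP//B3LYP-D3(BJ)/def2-SVP in the gas phase. On the height of this saddle point, the blind forecast of 19.0 kcal/mol for the barrier in electronic energy above the complex of the two partners at ωB97M-V/def2-TZVP//B3LYP-D3(BJ)/def2-SVP in the gas phase lies 1.3 kcal/mol under the calculated value and counts as a hit.

Next we ask what the number does when the energy method changes. Level after level on the same structures (the saddle point and the minima on both sides, from B3LYP-D3(BJ)/def2-SVP), the barrier in electronic energy above the complex of the two partners in the gas phase reads 16.9 kcal/mol at B3LYP-D3(BJ)/def2-SVP, 16.9 kcal/mol at B3LYP/6-31G(d), 21.4 kcal/mol at M06-2X/def2-TZVP, 18.8 kcal/mol at ωB97X-D/def2-SVP and 20.3 kcal/mol at ωB97M-V/def2-TZVP.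

We can now hold each of the others against the level that produced the geometries. First on the board, from B3LYP-D3(BJ)/def2-SVP to B3LYP/6-31G(d)//B3LYP-D3(BJ)/def2-SVP the barrier, counted from the complex of the two partners, moves by 0.0 kcal/mol: the two values count as about the same; both barriers are in electronic energy in the gas phase. Second, with B3LYP-D3(BJ)/def2-SVP as the reference, ωB97X-D/def2-SVP//B3LYP-D3(BJ)/def2-SVP gives a barrier, counted from the complex of the two partners, that is 1.9 kcal/mol higher, in electronic energy in the gas phase. Third, with B3LYP-D3(BJ)/def2-SVP as the reference, M06-2X/def2-TZVP//B3LYP-D3(BJ)/def2-SVP gives a barrier, counted from the complex of the two partners, that is 4.5 kcal/mol higher, in electronic energy in the gas phase.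

Last comes the surrounding medium, with two continuum models for each of two solvents. We begin with the first solvent. The barrier, counted from the complex of the two partners, rises by 1.6 kcal/mol on the way from the gas phase into a conductor-like polarizable continuum model of acetonitrile, at B3LYP-D3(BJ)/def2-SVP, in electronic energy. With the second model, the barrier, counted from the complex of the two partners, rises by 1.3 kcal/mol on the way from the gas phase into the SMD (solvation model based on density) continuum model of acetonitrile, at B3LYP-D3(BJ)/def2-SVP, in electronic energy. We turn to the other solvent. The barrier, counted from the complex of the two partners, moves by 0.8 kcal/mol on the way from the gas phase into a conductor-like polarizable continuum model of toluene, at B3LYP-D3(BJ)/def2-SVP, in electronic energy: the two values count as about the same. With its second model, the barrier, counted from the complex of the two partners, moves by 0.3 kcal/mol on the way from the gas phase into the SMD (solvation model based on density) continuum model of toluene, at B3LYP-D3(BJ)/def2-SVP, in electronic energy: the two values count as about the same.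

Where does the step lead? The path ends with a -41.5 kcal/mol reaction energy between the minima at the two ends of the path, in electronic energy at ωB97M-V/def2-TZVP//B3LYP-D3(BJ)/def2-SVP in the gas phase. The blind forecast of -45.0 kcal/mol for the reaction energy in electronic energy between the minima at the two ends of the path at ωB97M-V/def2-TZVP//B3LYP-D3(BJ)/def2-SVP in the gas phase lies 3.5 kcal/mol under the calculated value. The geometry level gives a -40.0 kcal/mol reaction energy between the minima at the two ends of the path, in electronic energy at B3LYP-D3(BJ)/def2-SVP in the gas phase.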